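`F[C:5]F.FC(F)(F)[C:6]#[C:1]c1ccccc1`

The bonds to make are C5-C6 and C5-C1, and the one bond between reacting atoms that gives something up is C6-C1; all three can be found by their labels in this reaction: `F[C:5]F.FC(F)(F)[C:6]#[C:1]c1ccccc1>>FC(F)(F)[C:6]1=[C:1](c2ccccc2)[C:5]1(F)F`.

The step drawn here, read from left to right, is an addition of a singlet carbene to an alkyne (a cyclopropene forms).

On the left stand two separate molecules. One is difluorocarbene, `F[C:5]F`: a lone carbon, C5, with two fluorines on it and two bonds in all as drawn. The other is an alkyne, `FC(F)(F)[C:6]#[C:1]c1ccccc1`, whose triple bond joins C6 and C1. C6 bears a trifluoromethyl group, and C1 bears a phenyl ring directly.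

On the right stands one molecule, `FC(F)(F)[C:6]1=[C:1](c2ccccc2)[C:5]1(F)F`. Its new ring has three atoms. C5 now has four bonds: two to its fluorines, plus the new bonds C5-C6 and C5-C1. The drawing shows no bond broken outright, and no atom leaves its partner. What the alkyne gives up is one of the three links between its two carbons: C6-C1 is drawn as a double bond on this side. C5-C6 ends at the carbon with the trifluoromethyl group, and C5-C1 ends at the carbon with the phenyl ring. Neither of these two alkyne carbons carries a hydrogen on either side of the arrow.

All energies are electronic energies in the gas phase; both levels are run on one set of geometries, from B3LYP-D3(BJ)/def2-SVP; each reaction energy is taken between the separate, relaxed molecules of the two sides.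

At M06-2X/def2-TZVP this step's reaction energy is -54.9 kcal/mol; at ωB97M-V/def2-TZVP it is -52.0 kcal/mol: the reaction energy shifts by +2.9 kcal/mol.

Among the 239 steps counted for this class, the median shift is +2.7 kcal/mol and eight of ten fall between +1.9 kcal/mol and +3.4 kcal/mol; among those counted, this step lies inside that span.

On a further step of the class, add 2.7 kcal/mol to its reaction energy at M06-2X/def2-TZVP to estimate the one at ωB97M-V/def2-TZVP, usually to within 0.8 kcal/mol (how far that span reaches from its median); such a margin covers the move from one level to the other and says nothing of the error left at the second.

Applied to this step, the rule turns -54.9 kcal/mol into -52.2 kcal/mol (plus 2.7 kcal/mol), where ωB97M-V/def2-TZVP gives -52.0 kcal/mol; the difference, 0.2 kcal/mol, is inside the margin.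

How often such an estimate holds was counted on some computed cases of the class; for further cases it may hold less often.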